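In `O=[N+]([O-])c1cccc([N:7]=[N+:8]=[N-:3])c1.C[C:1]#[CH:9]>>C[c:1]1[n:3][n:8][n:7](-c2cccc([N+](=O)[O-])c2)[cH:9]1`, the groups at the reacting atoms can be read straight from the drawing. On the azide, N7 carries a benzene ring with a nitro group in the meta position, while N3, the terminal nitrogen, is bonded to N8 alone. On the alkyne, propyne, C1 carries a methyl group and C9 carries a hydrogen. The step drawn here, read from left to right, is a 1,3-dipolar cycloaddition of an azide to an alkyne. The left side consists of two separate molecules: the aryl azide, whose chain of three nitrogens has a formal positive charge on N8 and a formal negative charge on N3, and propyne, whose C9-C1 bond is drawn triple. The right side is a single molecule, a triazole with a methyl group and a nitrophenyl group as its two substituents. Two bonds are new on the product side. N7-C9 forms, joining the nitrogen with the aryl group to the carbon with the hydrogen. N3-C1 forms, joining the terminal nitrogen to the carbon with the methyl group. The two ends of the azide chain are now tied to the two alkyne carbons, so a five-membered ring closes, made up of C1, N3, N8, N7 and C9. No connection between two atoms is gone on the product side, and every atom of both reactants is present in the triazole. In that ring, N3 and N8 are drawn as neutral nitrogens, each with two ring neighbours and no substituent. Both levels are run on one set of geometries, from B3LYP-D3(BJ)/def2-SVP; a reaction energy is the difference between the separate, relaxed molecules of the two sides; all energies are electronic energies in the gas phase. This step's reaction energy reads -67.1 kcal/mol at M06-2X/def2-TZVP and -70.6 kcal/mol at ωB97M-V/def2-TZVP; that is a shift of -3.5 kcal/mol. Among the 427 steps counted for this class, the median shift is -3.5 kcal/mol, with eight of ten between -4.5 kcal/mol and -3.1 kcal/mol; this step, one of those counted, lies inside that span. On a further step of the class, its reaction energy at M06-2X/def2-TZVP less 3.5 kcal/mol stands for the one at ωB97M-V/def2-TZVP, usually to within 1.0 kcal/mol, as far as that span reaches from the median; it is the shift's spread that the margin measures: how near either level comes to the true value is another matter. Worked on this step, -67.1 kcal/mol less 3.5 kcal/mol makes -70.6 kcal/mol: the value at ωB97M-V/def2-TZVP, to the tenth.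

How often such an estimate holds was counted on some computed cases of the class; for further cases it may hold less often.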